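Question: in `CC(N)C1(N)C[C:9]1=[O:7].[H][H]>>CC(N)C1(N)C[CH:9]1[OH:7]`, which bonds have to change, and how far and which way is the barrier of such a step corrected between two kinds of energy, with what margin for a further step of its class?

Answer: C9-Ha and O7-Hb have to form, and Hb-Ha has to break. The steps classed with this one are steps that start from two molecules, taken from a public data set and computed anew; they share one pattern of bonds with it: a carbon-hydrogen bond forms, a hydrogen-oxygen bond forms, a hydrogen-hydrogen bond breaks and a carbon-oxygen double bond becomes a single bond. Membership goes by the changing bonds and by which of them share an atom, not by what else the molecules bear; the largest member has 9 non-hydrogen atoms.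

One molecule, `CC(N)C1(N)C[C:9]1=[O:7]`, is a cyclopropanone: its three-membered ring holds the carbonyl carbon C9, a methylene carbon and a quaternary carbon. C9 carries O7 by a double bond and bears no hydrogen, and it is bonded directly to both other ring carbons. The quaternary carbon bears an amino group and a side chain of two carbons; the inner carbon of that chain bears a second amino group and a hydrogen, and the outer one is a methyl group. O7 has no other partner. The other molecule, `[H][H]`, is molecular hydrogen, Ha and Hb joined by one bond. At the saddle point the reacting atoms C9, O7, Hb and Ha form a ring of four atoms. The product, `CC(N)C1(N)C[CH:9]1[OH:7]`, is a cyclopropanol: C9-O7 drops to a single bond, C9 now bears Ha, and O7 now bears Hb as a hydroxyl group.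

One level throughout, B3LYP-D3(BJ)/def2-SVP, geometries and harmonic frequencies included; 298.15 K, ideal gases at 1 atm each; in this class two molecules meet at the saddle point; each barrier is taken from the separated molecules. From electronic to Gibbs free energy a barrier adds three changes: zero-point energy, thermal enthalpy, and entropy times minus the temperature. +9.9 kcal/mol: that is the correction of this step, whose barrier is 61.2 kcal/mol in electronic energy and 71.1 kcal/mol in free energy. The entropy term alone comes to +9.3 kcal/mol: at the saddle point two molecules move as one unit, and free motion has turned into vibration. +8.9 kcal/mol is the median correction over 44 of the class's steps, and +8.0 kcal/mol to +10.2 kcal/mol holds four in five of them; the step told here lies inside that range. To estimate a further step of this class, add 8.9 kcal/mol to its electronic barrier and expect to be within 1.3 kcal/mol, as for at least four in five counted steps. Checked on this step itself: 70.1 kcal/mol from the rule, 71.1 kcal/mol from the calculation, a distance of 1.0 kcal/mol, inside the margin.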